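`O=[C:6]([CH:9]=[N+:5]=[N-:3])[CH2:4]c1ccccn1`

A: The carbonyl carbon C6 has two carbon neighbours besides its oxygen: C9, the diazo carbon with its one hydrogen, and C4, a methylene carbon that bears a six-membered ring with one nitrogen in it, joined through the ring carbon next to that nitrogen.

B: Write out the reaction.

A: As drawn it is `O=[C:6]([CH:9]=[N+:5]=[N-:3])[CH2:4]c1ccccn1>>[N:3]#[N:5].O=[C:6]=[CH:9][CH2:4]c1ccccn1`.

B: What does the left side have that the right side lacks?

A: The left side has the diazo group on C9, with a positive formal charge on N5 and a negative one on N3. On the right those two nitrogens are a separate molecule of dinitrogen, and C9 belongs to a ketene, doubly bonded to C6.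

B: And C4?

A: On the left C4 is bonded to C6, and on the right it is bonded to C9. The middle atom of the three-carbon chain changes from C6 to C9.

B: So the methylene group, with its ring, moves from the carbonyl carbon to the diazo carbon while the nitrogen leaves?

A: Yes, that is a Wolff rearrangement as drawn. C4-C9 forms, C4-C6 breaks and C9-N5 breaks in the same step. One bond forms and two break.

B: Does the ring nitrogen take part?

A: No bond at the ring nitrogen changes, and no other bond of that ring does either. The oxygen stays doubly bonded to C6 on both sides, the one hydrogen stays on C9, and the two hydrogens stay on C4.

B: Then all the bond changes lie in the chain and the diazo group.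

A: Energies are electronic, at B3LYP-D3(BJ)/def2-SVP; the barrier is counted from the minimum at the reactant end of the path; each number in a solvent rests on single points at the gas-phase geometries and is set against the gas phase; 0.5 kcal/mol or less counts as about the same.

B: How high is the saddle point between the diazo ketone and the ketene with dinitrogen?

A: The calculation gives a barrier of 44.1 kcal/mol in the gas phase for this step.

B: Acetonitrile lowers the barrier by 0.9 kcal/mol in the conductor-like model and lowers it by 0.1 kcal/mol in SMD: the second counts as about the same as in the gas phase.

A: Toluene lowers the barrier by 0.5 kcal/mol in the conductor-like model and raises it by 0.8 kcal/mol in SMD: the first counts as about the same as in the gas phase.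

B: Between the two solvents in the conductor-like model the barrier differs by 0.4 kcal/mol, which counts as about the same.

A: Charges are IAO charges.

B: The labelled atoms as drawn are the methylene carbon C4, the carbonyl carbon C6, the diazo carbon C9 and the two diazo nitrogens N5 and N3, and at them C4-C9 forms, C4-C6 breaks, C9-N5 breaks, C6-C9 rises to a double bond and N5-N3 rises to a triple bond.

A: Signs aside, the labelled atoms bear 0.34 e less charge at the transition state than at the reactant end of the path.

B: Take 100 steps computed alike whose labelled atoms bear over 0.10 e less charge, signs aside, at the transition state: acetonitrile in the conductor-like model lowers the barrier in 31 of them, leaves it about the same in 36 and raises it in 33; this step is among the 31 with the lower barrier; in SMD acetonitrile leaves this step's barrier about the same. B3LYP-D3(BJ)/def2-SVP puts this step's gas-phase barrier too high: on the same geometries ωB97M-V/def2-TZVP gives 33.6 kcal/mol.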